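`C[CH:7]=[C:8]=O.Fc1cc(F)cc([CH:3]=[O:9])c1>>C[C@H:7]1[C:8](=O)[O:9][C@@H:3]1c1cc(F)cc(F)c1`

`C[CH:7]=[C:8]=O.COC(OC)[CH:3]=[O:9]>>COC(OC)[C@H:3]1[C@H:7](C)[C:8](=O)[O:9]1`

The two reactions shown share their class: either one, taken from left to right as drawn, is a [2+2] cycloaddition of a ketene with a carbonyl compound to a beta-lactone.

The left-hand side of the 3,5-difluorophenyl member and of the dimethoxymethyl member holds the same ketene, with a methyl group on C7 and the carbonyl oxygen on C8. In each member this ketene stands beside an aldehyde, whose carbonyl unit consists of C3 and O9. Each right-hand side is a single molecule, a beta-lactone, with a four-membered ring of C7, C8, O9 and C3. That right-hand side has two bonds that the left-hand side lacks: C7-C3 and C8-O9 are new. What is gone is the double bond between C7 and C8 and the double bond between C3 and O9; C7-C8 drops to a single bond, and so does C3-O9. The one group that is changed is the substituent on C3: a 3,5-difluorophenyl ring in the one member, and in the other a dimethoxymethyl group, a carbon carrying two methoxy groups. On both sides of both reactions this group is attached directly to C3, an atom whose bonds change. Its fluorine atoms and its methoxy groups stand further off.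

One definition serves both members: right-hand side less left-hand side, taken between the separate, relaxed molecules of the two sides; what is compared throughout is the electronic reaction energy at B3LYP-D3(BJ)/def2-SVP; the structures of reactants and products were optimised once, in the gas phase, and both media use them; a difference of 1.0 kcal/mol or less is too close to call; above that, the lower reaction energy is the more negative or less positive one.

The reaction energies in the gas phase are -30.4 kcal/mol (the 3,5-difluorophenyl member) and -39.2 kcal/mol (the dimethoxymethyl member), so that the dimethoxymethyl member lies 8.8 kcal/mol lower.

For the reaction energy in a conductor-like polarizable continuum model of acetonitrile the calculation returns -31.2 kcal/mol for the 3,5-difluorophenyl member and -39.4 kcal/mol for the dimethoxymethyl member; the two differ by 8.2 kcal/mol, with the dimethoxymethyl member the lower.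

The dimethoxymethyl member's reaction energy less the 3,5-difluorophenyl member's equals the energy of an exchange on paper, in which the dimethoxymethyl member's reaction runs forwards and the 3,5-difluorophenyl member's backwards.

From the gas phase to the conductor-like model of acetonitrile, -0.8 kcal/mol is the shift of the 3,5-difluorophenyl member's reaction energy and -0.2 kcal/mol that of the dimethoxymethyl member's; with its sign, the difference is -8.8 kcal/mol before and -8.2 kcal/mol after the change, 0.6 kcal/mol apart.

For 461 pairs from 357 reactions of the class, this change of medium shifts a reaction energy by 0.5 kcal/mol and the difference within a pair by 0.3 kcal/mol, median sizes; in eight pairs out of ten the difference changes by at most 0.8 kcal/mol; ranking is possible in the gas phase for 393 pairs: in the conductor-like model of acetonitrile the ranking comes out the same in 383, opposite in none, too close to call in 10; that count includes this pair.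

Looking ahead to the next pair of this class, take the difference as it stands in the gas phase and use that value in the conductor-like model of acetonitrile: eight pairs out of ten stay within 0.8 kcal/mol; in 383 of the 393 ranked pairs the lower member stays the same; one reaction energy alone shifts by 0.5 kcal/mol in the median, more than the 0.3 kcal/mol of a difference but short of double; the counts compare one setting with the other and give no verdict on the continuum model.

The rule, applied to this pair, misses by 0.6 kcal/mol, within the 0.8 kcal/mol allowed; the ranking is the same both times: the dimethoxymethyl member lies lower in the gas phase and in the conductor-like model of acetonitrile.

How often such an estimate holds was counted on some computed cases of the class; for further cases it may hold less often.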